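The bonds to account for in `c1n[cH:9][n:7][n:5][cH:3]1.c1cncc([C:6]#[CH:4])c1>>c1cncc(-[c:6]2[cH:3]cn[cH:9][cH:4]2)c1.[N:5]#[N:7]` are four: C3-C6 and C9-C4 form, while C3-N5 and N7-C9 break. Partner A is `c1[cH:3][n:5][n:7][cH:9]n1`, which bears C3, N5, N7 and C9, and partner B is `[CH:4]#[C:6]c1cccnc1`, which bears C4 and C6. Each new bond joins a ring carbon of partner A to a carbon of the triple bond in partner B. Partner A is a six-membered ring with three nitrogens. Within that ring, N5 and N7 are neighbours, and C3 and C9 flank this pair, which leaves as the dinitrogen molecule drawn on the right. The two carbons differ in their surroundings: C9 has a ring nitrogen on its other side, whereas C3 has a ring carbon there. Each of them carries a hydrogen. Partner B is uneven too: C6 bears the pyridine ring, and C4 bears a hydrogen. The new ring of the product is six-membered and holds a single nitrogen.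

With four bonds in play and uneven ends on both partners, several matters are open. Does one of the new carbon-carbon bonds run ahead of the other at the saddle point? Do the carbon-nitrogen bonds start to give way while the new bonds are still long, or only afterwards? Does charge pass from one partner to the other? And does the saddle point lie near the reactants or near the products?

As drawn, from left to right, this step is a Diels-Alder reaction of a triazine or pyridazine with an alkyne in which dinitrogen leaves in the same kinetic step. From the saddle point the path followed at this level leads down to the aromatic ring and dinitrogen and passes the bicyclic adduct's geometry without stopping at a minimum.

Geometry comes first. The optimised structure has C3-C6 at 2.31 Å and C9-C4 at 2.04 Å and C3-N5 at 1.37 Å and N7-C9 at 1.39 Å at the transition state. The two ring bonds begin with a C3-N5 distance of 1.33 Å at the reactant end of the path and an N7-C9 distance of 1.33 Å. The new bonds finish with a C3-C6 distance of 1.40 Å at the product end of the path and a C9-C4 distance of 1.40 Å.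

A second measure comes next: the bond orders are of Wiberg's kind, in the IAO basis and the charges are IAO charges, at B3LYP-D3(BJ)/def2-SVP. Of the new bonds, the bond order of C9-C4 at the transition state, 0.42, is larger than that of C3-C6, 0.28. In terms of progress, C3-C6 stands at 20% of its change in bond order at the transition state, and C9-C4 stands at 29% of its change in bond order. On the breaking side, C3-N5 stands at 13% of its change in bond order, and N7-C9 stands at 18% of its change in bond order. Within the partners themselves, the saddle point shows N5-N7 with a bond order of 1.61 and C6-C4 with a bond order of 2.40. The four forming and breaking bonds have made 20% of their change in bond order on average, and the transition state is early. As for the sequence, along the path C9-C4 changes before C3-N5, and along the path C3-C6 changes before N7-C9. Along the path N7-C9 and C3-N5 change together. The path runs in two stages through a single transition state, with no minimum between them.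

And the charge? Partner A has taken up 0.06 e of charge at the transition state, and partner B has given up 0.06 e of charge at the transition state.

There remains the height of this saddle point. What follows is electronic energy at ωB97M-V/def2-TZVP on geometries from B3LYP-D3(BJ)/def2-SVP in the gas phase, with each barrier counted from the separated molecules, wherever nothing else is named. The calculation gives a barrier that comes to 24.0 kcal/mol in electronic energy above the separated molecules at ωB97M-V/def2-TZVP//B3LYP-D3(BJ)/def2-SVP in the gas phase. Where does the step end? The end point is a reaction energy of -101.1 kcal/mol in electronic energy between the separate, relaxed molecules of the two sides at ωB97M-V/def2-TZVP//B3LYP-D3(BJ)/def2-SVP in the gas phase.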